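In the nitrone `[CH2:9]=[N+:8]([O-:6])CC`, N8 carries an ethyl group and stands between two reacting atoms: the carbon C9, bound to it by a double bond, and the oxygen O6, which bears the formal negative charge. In the second member, `[CH2:9]=[N+:8]([O-:6])CC(=O)OC`, the same nitrogen carries a (methoxycarbonyl)methyl group, with the ester one carbon removed from N8. Both groups are attached to N8 through a methylene. The partner in both reactions is the alkyne `[CH:7]#[C:5]c1cccc(C#N)c1`, whose internal carbon C5 bears the meta-cyanophenyl ring and whose terminal carbon C7 bears a hydrogen. For the ethyl member the reaction as drawn is `CC[N+:8](=[CH2:9])[O-:6].N#Cc1cccc([C:5]#[CH:7])c1>>CC[N:8]1[CH2:9][CH:7]=[C:5](c2cccc(C#N)c2)[O:6]1`. C9-C7 forms and O6-C5 forms in the same step, C5-C7 drops from a triple to a double bond, and C9-N8 drops to a single bond. The product ring has five atoms. The varied group therefore sits on an atom that forms no new bond, next to both atoms of the nitrone that do.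

The forecaster reasoned that the meta-cyanophenyl group would make the alkyne electron-poor, and that the main orbital interaction would run from the filled orbital of the nitrone into the empty orbital of the alkyne. It reasoned that the cycloaddition would go faster with a more electron-rich nitrone. The forecaster thought that an ethyl group would leave the nitrone electron-rich. It argued that the ester would drain density from N8 and through it from C9 and O6, and that this would weaken the interaction. The forecaster concluded that the ethyl member would have the lower barrier and guessed a figure for the gap.

The setting, unless another is named: electronic energy, ωB97M-V/def2-TZVP//B3LYP-D3(BJ)/def2-SVP, the gas phase, with a barrier measured from the separated molecules. The blind forecast that the ethyl member would have the lower barrier does not hold: the barrier in electronic energy above the separated molecules at ωB97M-V/def2-TZVP//B3LYP-D3(BJ)/def2-SVP in the gas phase for the ethyl member, 11.7 kcal/mol, is higher than that for the (methoxycarbonyl)methyl member, 8.4 kcal/mol. Turning to the size of the difference, the blind forecast of 1.3 kcal/mol for the gap by which the ethyl member would lie below the other, both barriers taken in electronic energy above the separated molecules at ωB97M-V/def2-TZVP//B3LYP-D3(BJ)/def2-SVP in the gas phase, came out 4.6 kcal/mol too large. Set out from one member to the other in the calculation, the barrier in electronic energy above the separated molecules at ωB97M-V/def2-TZVP//B3LYP-D3(BJ)/def2-SVP in the gas phase of the ethyl member lies 3.3 kcal/mol above that of the (methoxycarbonyl)methyl member. A further pair of barriers comes from the geometry calculations themselves: the barrier in electronic energy above the separated molecules at B3LYP-D3(BJ)/def2-SVP in the gas phase for the ethyl member, 5.6 kcal/mol, is higher than that for the (methoxycarbonyl)methyl member, 2.0 kcal/mol.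

What do the two transition states look like? Bond orders are Wiberg bond orders in the IAO basis, at B3LYP-D3(BJ)/def2-SVP. Along the path, the transition state is early in both members. The group on N8 stands next to C9, and the bond to ask about is then C9-C7. In the optimised structures, C9-C7 at the transition state of the ethyl member, 2.08 Å, is shorter than that bond at the transition state of the (methoxycarbonyl)methyl member, 2.16 Å. O6-C5 is the next bond to ask about, and the shares of bond-order change belong with it. The two members are about the same in the O6-C5 distance, the share of its change in bond order that C9-C7 has made and the share of its change in bond order that O6-C5 has made, all at the transition state. Within the ethyl member, at the transition state of the ethyl member, O6-C5 is less advanced than C9-C7.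

At the end of the step stands the ring `CCN1CC=C(c2cccc(C#N)c2)O1` or its ester counterpart `COC(=O)CN1CC=C(c2cccc(C#N)c2)O1`. For the two sides of each reaction, the reaction energy in electronic energy between the separate, relaxed molecules of the two sides at ωB97M-V/def2-TZVP//B3LYP-D3(BJ)/def2-SVP in the gas phase for the ethyl member, -51.3 kcal/mol, is higher than that for the (methoxycarbonyl)methyl member, -56.2 kcal/mol.

Does the C9-C7 distance at the transition state go along with the barrier in this pair?

In this pair the lower barrier in electronic energy above the separated molecules at ωB97M-V/def2-TZVP//B3LYP-D3(BJ)/def2-SVP in the gas phase goes with the longer C9-C7 distance at the transition state.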